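`O=[S@:1]1[O:3][CH2:6][CH:8]=[CH:9][C@H:4]1c1ccc(Br)cc1`

A: The ring to follow at the transition state is made of six reacting atoms, S1, O3, C6, C8, C9 and C4, in the reaction `O=[S@:1]1[O:3][CH2:6][CH:8]=[CH:9][C@H:4]1c1ccc(Br)cc1>>O=[S:1]=[O:3].Brc1ccc(/[CH:4]=[CH:9]/[CH:8]=[CH2:6])cc1`. Its shape is endo.

B: What does the reactant look like as drawn?

A: A six-membered ring holds one sulfur, one oxygen and four carbons. S1 carries a further oxygen outside the ring and is bonded to O3 and C4. O3 is bonded to the methylene carbon C6, C6 to C8, C8 by a double bond to C9, and C9 to C4. C4 bears one hydrogen and the para-bromophenyl group.

B: Which bonds have to go?

A: The sulfur departs with both its oxygens, so C4-S1 breaks and C6-O3 breaks.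

B: And what is left of the carbon chain?

A: Four carbons in a row: C4, C9, C8 and C6. C4-C9 rises to a double bond, C8-C6 rises to a double bond, and C9-C8 drops to a single bond. That gives a diene with the aryl group on C4 and a methylene end at C6, and the C4-C9 double bond is drawn trans.

B: And the sulfur?

A: O3 stays on S1, and O3-S1 rises to a double bond. S1 then stands between two doubly bonded oxygens, which is sulfur dioxide.

B: So one ring opens into two molecules. What of the aryl ring and the bromine?

A: No bond of the aryl ring appears among those that change, and the bromine stays para to the chain. S1 and C4 are stereocentres in the reactant, and the products as drawn carry neither.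

B: How high is the pass to these two products?

A: Each number in a solvent rests on single points at the gas-phase geometries, in electronic energy at B3LYP-D3(BJ)/def2-SVP, and is set against the gas phase; the barrier is counted from the minimum at the reactant end of the path; up to 0.5 kcal/mol counts as about the same. The calculation finds a barrier of 18.4 kcal/mol in the gas phase.

B: The conductor-like model lowers the barrier by 1.0 kcal/mol in acetonitrile and lowers it by 0.5 kcal/mol in toluene: the second counts as about the same as in the gas phase.

A: SMD lowers the barrier by 1.0 kcal/mol in acetonitrile and lowers it by 0.5 kcal/mol in toluene: the second counts as about the same as in the gas phase.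

B: For each solvent the two continuum models, the conductor-like one and SMD, give barriers within 0.5 kcal/mol of each other.

A: By charge is meant the IAO charge.

B: The labelled atoms are S1 and O3 of the sulfur dioxide unit and the chain carbons C4, C9, C8 and C6, and at them C4-S1 and C6-O3 break, C4-C9, C8-C6 and O3-S1 rise to double bonds, and C9-C8 drops to a single bond.

A: The labelled atoms bear about as much charge, whatever its sign, at the transition state as at the reactant end of the path. Of every 100 steps computed alike whose labelled atoms bear about as much charge, signs aside, at the transition state, acetonitrile in the conductor-like model lowers the barrier in 46, leaves it about the same in 36 and raises it in 18: this step is one of the 46 with the lower barrier; in SMD acetonitrile lowers this step's barrier.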